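`C[N:1]1N[C:2](=O)[CH2:5][CH2:6]1`

Three bonds carry this step. N1-C2 forms, while C5-C2 breaks and C6-N1 breaks. The bond C6-C5 rises to a double bond, and its two carbons leave as `C=C`.

What surrounds these atoms? In `C[N:1]1N[C:2](=O)[CH2:5][CH2:6]1` the ring has five members. N1 bears a methyl group and is bonded to the second ring nitrogen, which in turn is bonded to the carbonyl carbon C2. So N1 and C2 are joined through one atom, and a bond between them closes the three-membered ring of `C[N:1]1N[C:2]1=O`. At the saddle point the reacting atoms N1, C2, C5 and C6 form a ring of four.

What has to be known next? How stretched are the two breaking bonds, and how close has N1 come to C2? As starting values the optimised reactant has C5-C2 at 1.54 Å at the reactant end of the path and C6-N1 at 1.48 Å. The saddle point shows lengths of 1.55 Å for N1-C2 and 2.04 Å for C5-C2 and 2.05 Å for C6-N1 at the transition state.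

Lengths alone do not say how much bonding remains. A word on definitions: the bond orders are of Wiberg's kind, in the IAO basis and the charges are IAO charges, at B3LYP-D3(BJ)/def2-SVP. By that count, the bond order of C5-C2 at the transition state, 0.39, and that of C6-N1, 0.35, are about the same. The forming contact carries an N1-C2 bond order of 0.72 at the transition state, and the nascent alkene shows a C6-C5 bond order of 1.42.

Do the changes run as one event or in separate phases? In the calculation the path has a single stage, with a synchronicity of 0.96 at the transition state. As for the sequence, along the path C5-C2 lags behind N1-C2. Where between the two ends does the saddle point lie? The computed answer is that on average the three forming and breaking bonds stand at 64% of their change in bond order at the transition state, and the transition state is late.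

Which motion takes the molecule over the top? The structure has a single imaginary frequency of 630i cm-1, and of the stretching of the three forming and breaking bonds in the imaginary mode, C5-C2 makes up 64%.

Does the cleavage shift charge onto the departing carbons? At the carbon next to the carbonyl group the analysis finds C5 with a charge of -0.31 e at the reactant end of the path and C5 with a charge of -0.40 e at the transition state.

Only now the energies, and their convention comes with them: what follows is electronic energy at M06-2X/def2-TZVP on geometries from B3LYP-D3(BJ)/def2-SVP in the gas phase wherever nothing else is named, with each barrier counted from the minimum at the reactant end of the path. How high is the climb? The computed profile has a 99.5 kcal/mol barrier in electronic energy above the minimum at the reactant end of the path at M06-2X/def2-TZVP//B3LYP-D3(BJ)/def2-SVP in the gas phase. And where does the step end? The fragments are reached with a reaction energy of 54.2 kcal/mol in electronic energy between the minima at the two ends of the path at M06-2X/def2-TZVP//B3LYP-D3(BJ)/def2-SVP in the gas phase.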